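`[N:2]1([CH:3]2CCOCC2)[CH2:7][CH2:8][CH:4]([CH2:5]NC(c2c3ccccn3c(C(C)C)n2)=O)[CH2:1][CH2:6]1`

Across this step the bonding stays the same: the fused aromatic system with its isopropyl group, the amide link and the oxygen-containing ring on N2 appear unchanged at both ends. Start and end are drawn alike: `[N:2]1([CH:3]2CCOCC2)[CH2:7][CH2:8][CH:4]([CH2:5]NC(c2c3ccccn3c(C(C)C)n2)=O)[CH2:1][CH2:6]1`. The moving part is the ring C1-C6-N2-C7-C8-C4, which carries the oxygen-containing ring through C3 on N2 and the amide arm through C5 on C4. What happens here is a piperidine ring passing out of its chair. The two minima are a chair and a boat-like form. Behind coordinates and energies stands OrbMol v2 (a neural network potential). In the chair, C3 on N2 is axial and C5 on C4 is equatorial. Whether this chair is the lower of the two was not computed.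

The forecaster read the starting chair as already strained, with the oxygen-containing ring pressing through C3 against the axial hydrogens on C1 and C8. That contact, the forecaster reasoned, placed the reference minimum high compared with an equatorial placement. An unstrained ring of this kind served as the yardstick, and leaving the chair was judged to release part of the strain by carrying C3 away from those contacts. The nitrogen was thought to ease the torsional cost further, its pyramid flexing readily and bearing a lone pair in place of a hydrogen. The forecaster therefore set both the barrier and the end point somewhat under the values for that unstrained ring. The arm on C4 was expected to stay pseudo-equatorial with its amide held against the fused aromatic system, contributing almost nothing, and a weak contact with the N2 lone pair was thought unlikely to matter. The isopropyl group seemed too remote, and the oxygen ring was taken to stay a chair and merely rotate.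

Gas-phase electronic energy is meant, counted from the first minimum. The chair faces a climb of 8.1 kcal/mol to the saddle point. The path started from one starting conformer. The step ends 4.4 kcal/mol above its start, and the boat-like form then faces a barrier of 3.7 kcal/mol for the way back. The potential mimics ωB97M-V in def2-TZVPD. The total pucker of the ring goes from 0.54 Å in the chair to 0.56 Å in the transition state and to 0.69 Å in the boat-like form. At the saddle point the sum of the three bond angles at N2 comes to 339°; it is about 335° in the chair and about 340° in the boat-like form. Set against the forecast, for the barrier the forecast came to 8.0 kcal/mol, 0.1 kcal/mol too low. For the end minus the start the forecast stood at 2.5 kcal/mol, 1.9 kcal/mol too low. This is the first leg of a ring inversion; the way on to the other chair was not computed.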